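`[CH3:9][CH2:7][CH2:5][CH:8]=[O:2]`

Three bonds carry the step as drawn: O2-H9 forms, while C9-H9 breaks and C7-C5 breaks. The reactant `[CH3:9][CH2:7][CH2:5][CH:8]=[O:2]` is a straight chain of four carbon atoms that ends in an aldehyde group. H9 is one of the hydrogens of the terminal methyl carbon C9, and O2 is the carbonyl oxygen at the opposite end of the chain. Counting along the skeleton, O2 is bonded to C8, then come C5, C7 and C9, and C9 bears H9. When H9 passes to O2, these atoms close a loop, and at the saddle point the reacting atoms form a ring of six atoms. The remaining changes can be read off the two drawn sides. C9-C7 rises to a double bond, and these two carbons leave as `[CH2:9]=[CH2:7]`. C5-C8 rises to a double bond, and C8-O2 drops to a single bond, so the other fragment is `[OH:2][CH:8]=[CH2:5]`, with H9 now on oxygen. The whole step is `[CH3:9][CH2:7][CH2:5][CH:8]=[O:2]>>[CH2:9]=[CH2:7].[OH:2][CH:8]=[CH2:5]`: one molecule goes in and two come out.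

The saddle point and the minima on both sides of it were optimised at B3LYP-D3(BJ)/def2-SVP, and every other level enters as a single point on those structures. How high is the barrier at the level of the geometry? What do the other levels give for the same saddle point? By how much does each of them differ from the level of the geometry? For the convention of the energies, the level is B3LYP-D3(BJ)/def2-SVP in the gas phase and the energies are given in electronic energy, unless something else is named; a barrier is counted from the minimum at the reactant end of the path. The step then has a barrier of 57.1 kcal/mol in electronic energy above the minimum at the reactant end of the path at B3LYP-D3(BJ)/def2-SVP in the gas phase. With the same basis set, the next level in the series yields a barrier of 58.2 kcal/mol in electronic energy above the minimum at the reactant end of the path at B3LYP/def2-SVP//B3LYP-D3(BJ)/def2-SVP in the gas phase. Next in the series is a barrier of 59.7 kcal/mol in electronic energy above the minimum at the reactant end of the path at M06-2X/def2-TZVP//B3LYP-D3(BJ)/def2-SVP in the gas phase. The series of barriers closes with a barrier of 61.9 kcal/mol in electronic energy above the minimum at the reactant end of the path at ωB97M-V/def2-TZVP//B3LYP-D3(BJ)/def2-SVP in the gas phase.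

The reaction energies are taken in the same order of levels. The geometry's own level finds a 34.2 kcal/mol reaction energy in electronic energy between the minima at the two ends of the path at B3LYP-D3(BJ)/def2-SVP in the gas phase. Then comes a 33.0 kcal/mol reaction energy in electronic energy between the minima at the two ends of the path at B3LYP/def2-SVP//B3LYP-D3(BJ)/def2-SVP in the gas phase. The third entry is a 31.2 kcal/mol reaction energy in electronic energy between the minima at the two ends of the path at M06-2X/def2-TZVP//B3LYP-D3(BJ)/def2-SVP in the gas phase. The fourth is a 32.8 kcal/mol reaction energy in electronic energy between the minima at the two ends of the path at ωB97M-V/def2-TZVP//B3LYP-D3(BJ)/def2-SVP in the gas phase.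

There remain the shifts of the barrier against the level of the geometry. Set against B3LYP-D3(BJ)/def2-SVP, M06-2X/def2-TZVP//B3LYP-D3(BJ)/def2-SVP raises the barrier, counted from the minimum at the reactant end of the path, by 2.5 kcal/mol, both in electronic energy in the gas phase. Set against B3LYP-D3(BJ)/def2-SVP, ωB97M-V/def2-TZVP//B3LYP-D3(BJ)/def2-SVP raises the barrier, counted from the minimum at the reactant end of the path, by 4.8 kcal/mol, both in electronic energy in the gas phase.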